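Exam question: follow the step `Clc1ccc([C:9]#[N+:3][CH-:4][C:7]2=[C:8]([CH3:2])CCC2)cc1>>Clc1ccc(/[CH:9]=[N:3]/[CH:4]=[C:7]2/CCC[C:8]2=[CH2:2])cc1` from the reactant end of its path towards the product end, and state where the transition state lies and how high the barrier is.

At the reactant end of the path, C9 carries the chlorophenyl ring and is triple-bonded to N3. N3 bears a formal plus charge and is bonded to C4, a carbon with one hydrogen and a formal minus charge. C4 is bonded to C7. The reactant also holds a five-membered carbon ring. C7 and C8 are neighbours in that ring, joined by a double bond, and C8 carries the methyl carbon C2. H2 is one of the three hydrogens on C2. Read from C2, the chain runs through C8, C7, C4 and N3 to C9, six atoms in all.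

The step drawn here, read from left to right, is a [1,6] shift of hydrogen from a methyl group, cis to the dipole on the far carbon of the vinyl group, to the nitrile carbon of a C-vinyl nitrile ylide, giving a 2-azatriene.

In the drawing, H2-C2 breaks and H2-C9 forms. Between them, C2-C8 rises to a double bond, C8-C7 drops to a single bond and C7-C4 rises to a double bond. In the product, C9 carries the former H2 and is doubly bonded to N3, C4 carries one hydrogen, and neither N3 nor C4 bears a formal charge. The ring stays intact, now with a double bond out of the ring at C7 and another at C8.

Energies are given in electronic energy at B3LYP-D3(BJ)/def2-SVP in the gas phase and a barrier is counted from the minimum at the reactant end of the path, unless something else is named. Bond orders are Wiberg bond orders in the IAO basis.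

The atoms to read along the path are H2, C2 and C9. In the calculation, once 3% of the stretch of the path in which the bonds change lies behind, the electronic energy at B3LYP-D3(BJ)/def2-SVP in the gas phase has come to 5.2 kcal/mol above the minimum at the reactant end of the path; H2-C9 measures 2.13 Å (bond order 0.05), H2-C2 measures 1.11 Å (0.90).

Where does the transition state lie? The transition state is reached at 65% of the stretch of the path in which the bonds change.

How far have H2-C2 and H2-C9 changed there? At the transition state the two forming and breaking bonds stand, on average, at 44% of their change in bond order; under 40% counts as early and over 60% as late, so it is central; the per cent of the stretch measures something else, the place on the way.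

How high is the barrier for moving H2 from C2 to C9? The calculation gives the step a barrier of 12.5 kcal/mol above the minimum at the reactant end of the path, in electronic energy at B3LYP-D3(BJ)/def2-SVP in the gas phase. Beside it stands a barrier of 16.1 kcal/mol above the minimum at the reactant end of the path, in electronic energy at ωB97M-V/def2-TZVP//B3LYP-D3(BJ)/def2-SVP in the gas phase.

The path has a single stage.

The other side of the barrier is read at the same three atoms, H2, C2 and C9. Once 96% of the stretch of the path in which the bonds change lies behind, the electronic energy at B3LYP-D3(BJ)/def2-SVP in the gas phase has come to 2.1 kcal/mol below the minimum at the reactant end of the path; H2-C9 measures 1.10 Å (bond order 0.86), H2-C2 measures 1.96 Å (0.05).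

The path goes on beyond the point at 96% of that stretch: the energy there is still 16.1 kcal/mol above the minimum at the product end of the path.

The step has a reaction energy that comes to -18.2 kcal/mol between the minima at the two ends of the path, in electronic energy at B3LYP-D3(BJ)/def2-SVP in the gas phase.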